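I start with what is drawn. The reactant is `C[C@@:8]12[C@H](C(=O)C(F)(F)F)C[C@@H:5]([N:6]=[N:3]1)[N:2]=[N:7]2`. C8 carries a methyl group. C8 is also joined to the ring carbon that bears the trifluoroacetyl group. C5 carries one hydrogen and is joined to the ring methylene. That methylene stands between C5 and the carbon with the trifluoroacetyl group. C8 and C5 are the two bridgeheads, and three bridges of two atoms link them: N3 with N6, N7 with N2, and the two ring carbons. N3 and N7 both sit on C8. N6 and N2 both sit on C5. That is the skeleton, and I will work from it.

Now the bonds. C8-N7 breaks. N2-C5 breaks. Two bonds break and none forms. C8-N3 rises to a double bond. C5-N6 rises to a double bond. N6-N3 drops to a single bond. N7-N2 rises to a triple bond and leaves as `N#N`. The six-membered ring of `CC1=NN=CC[C@H]1C(=O)C(F)(F)F` stays behind, still carrying the methyl group and the trifluoroacetyl group.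

What would one expect from these structures? The forecaster expected each bridgehead to pass its developing electron deficiency to the lone pairs and pi system of N3 and N6. It reasoned that the extrusion should be facile, with a barrier to match. The forecaster judged that the product pair should lie below the reactant, so the saddle should sit early.

Then I compare the two bridgeheads. C8 is quaternary and C5 is a methine. The forecaster reasoned that loss of N7 would leave a better stabilized centre at C8. It concluded that C8-N7 should lengthen first and that N2-C5 should follow. It argued that no stable diradical minimum would lie between, so the passage should run in one stage.

That is the list of things to check. I fix my terms once and then walk the path from the reactant end. What follows is electronic energy at B3LYP-D3(BJ)/def2-SVP in the gas phase wherever nothing else is named, with each barrier counted from the minimum at the reactant end of the path. The bond orders are of Wiberg's kind, in the IAO basis and the charges are IAO charges.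

My first stop is close to the reactant end, and I watch the two carbon-nitrogen bonds that must go. At 2% of the stretch of the path in which the bonds change the electronic energy at B3LYP-D3(BJ)/def2-SVP in the gas phase is 1.8 kcal/mol above the minimum at the reactant end of the path, with C8-N7 at 1.56 Å (bond order 0.89), N2-C5 at 1.52 Å (0.92).

Next I go to the top of the climb and look at the same two bonds again. At 30% of that stretch the energy is 9.3 kcal/mol, with C8-N7 at 1.83 Å (bond order 0.55), N2-C5 at 1.79 Å (0.58).

Where does the transition state lie? The transition state comes at 30% of the stretch of the path in which the bonds change. Concerning its position, the blind forecast that the transition state would be early does not hold: judged by how far the bond changes have come, the transition state is central.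

Now the sequence. Do C8-N7 and N2-C5 change one after the other? I look at the saddle structure first. At the transition state, C8-N7 and N2-C5 are about equally far along. Then I take the whole stretch, bond by bond. C8-N7 reaches half of its change at 35% of the stretch of the path in which the bonds change, and N2-C5 reaches half of its change at 36% of that stretch. The blind forecast that C8-N7 would change before N2-C5 along the path does not hold: along the path C8-N7 and N2-C5 change together.

As for the form of the passage, the forecast that the path would run in one stage holds: along the path the bonds change in one stage.

One question remains: how high is the pass? The calculation gives a barrier of 9.3 kcal/mol in electronic energy above the minimum at the reactant end of the path at B3LYP-D3(BJ)/def2-SVP in the gas phase. Right beside it stands a barrier of 12.5 kcal/mol in electronic energy above the minimum at the reactant end of the path at ωB97M-V/def2-TZVP//B3LYP-D3(BJ)/def2-SVP in the gas phase. The blind forecast of 13.0 kcal/mol for the barrier in electronic energy above the minimum at the reactant end of the path at B3LYP-D3(BJ)/def2-SVP in the gas phase lies 3.7 kcal/mol over the calculated value.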